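`COC(=O)[C:5]1=[CH:7][CH:1]=[CH:4][C:2](C)(C)[S:6]1`

Notes to self. C2 carries two methyl groups, and its other two bonds go to S6 and C4. C5, the other neighbour of S6, carries the methyl ester group and has a double bond to C7. The ring has six atoms: S6, C2, C4, C1, C7 and C5. C4, C1 and C7 each bear one hydrogen.

The step as drawn: `COC(=O)[C:5]1=[CH:7][CH:1]=[CH:4][C:2](C)(C)[S:6]1>>COC(=O)[C:5](/[CH:7]=[CH:1]\[CH:4]=[C:2](C)C)=[S:6]`

As drawn, from left to right, this step is a six-electron ring opening of a 2H-thiopyran, in which the bond from sulfur to the saturated ring carbon breaks, to an open-chain thiocarbonyl compound with a cis middle double bond.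

One bond breaks: S6-C2. The drawn double bonds then shift along the chain. S6-C5 rises to a double bond and C7-C5 drops to a single bond. C1-C7 rises to a double bond and C4-C1 drops to a single bond. C2-C4 rises to a double bond. What is new in the product is a sulfur with C5 as its one neighbour, a C5 bearing that sulfur and the ester group, and a C2 that forms the dimethyl end of the open chain.

On geometries from B3LYP-D3(BJ)/def2-SVP throughout: electronic energies in the gas phase, with barriers from the reactant at its lowest located minimum. At B3LYP/def2-SVP this step's barrier is 25.9 kcal/mol, at B3LYP-D3(BJ)/def2-SVP 26.4 kcal/mol: a move by +0.5 kcal/mol. Computed alike, 290 steps of its class show a median move of +0.1 kcal/mol; eight of ten moves range from -0.1 kcal/mol to +0.5 kcal/mol: this step lies at the upper edge of that span. The class's median move is small, +0.1 kcal/mol, so it is the allowance that counts; take what B3LYP/def2-SVP gives for the barrier of a next step computed alike, add the class's median, and the result estimates the B3LYP-D3(BJ)/def2-SVP barrier within an allowance of 0.4 kcal/mol: in the class itself that held for eight of ten or more of the steps. Taken as it is, this step's barrier at B3LYP/def2-SVP misses the one at B3LYP-D3(BJ)/def2-SVP by 0.5 kcal/mol; adding the median gives 26.0 kcal/mol and leaves 0.4 kcal/mol: within the allowance. This step is itself among the 290 steps counted. On the same geometries the more reliable ωB97M-V/def2-TZVP gives this step a barrier of 34.2 kcal/mol.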